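Which bonds have to be made and broken in `CN(C)C(=O)c1ccc(-[c:1]2[n:5][s:2][c:9](=O)[o:6]2)o1>>CN(C)C(=O)c1ccc([C:1]#[N+:5][S-:2])o1.O=[C:9]=[O:6]`, and what barrier does that take?

As drawn, from left to right, this step is a loss of carbon dioxide from a 1,3,4-oxathiazol-2-one to a nitrile sulfide.

Two bonds have to break, C1-O6 and S2-C9, and no bond forms between atoms that were apart. Start with the reactant's reacting ring. It has five atoms, and going round it we meet C1, N5, S2, C9 and O6, with O6 closing back onto C1. C1 carries the one carbon substituent of this ring, a furan ring, attached through a furan carbon next to the furan oxygen. The other carbon next to that oxygen carries the dimethylamide group, whose nitrogen holds two methyl groups. No labelled atom lies in the furan ring or in the amide. C9 is a carbonyl carbon: it bears an exocyclic oxygen, and its two ring neighbours are S2 and O6. N5 stands between C1 and S2 and bears no substituent. S2 likewise bears nothing beyond its two ring neighbours.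

Once C1-O6 and S2-C9 are broken, the ring is open and two molecules stand apart. One is carbon dioxide, in which C9 holds O6 and the carbonyl oxygen, and C9-O6 is now a double bond. The other is the nitrile sulfide: C1-N5 is drawn as a triple bond, N5 carries a formal positive charge, and S2, now terminal, carries a formal negative charge.

On geometries from B3LYP-D3(BJ)/def2-SVP throughout: electronic energies in the gas phase, with barriers from the reactant at its lowest located minimum. From B3LYP/def2-SVP to B3LYP-D3(BJ)/def2-SVP this step's barrier goes from 36.0 kcal/mol to 35.9 kcal/mol: by -0.1 kcal/mol. Its class, 170 steps computed alike, has a median of -0.2 kcal/mol for that change, with eight of ten from -0.4 kcal/mol to -0.1 kcal/mol: this step lies at the upper edge of that span. Between B3LYP/def2-SVP and B3LYP-D3(BJ)/def2-SVP the class's median move is small, -0.2 kcal/mol: on a next step of this class computed alike it is the allowance that counts: 0.2 kcal/mol around the barrier at B3LYP/def2-SVP with the median added, as in eight of ten or more of these steps. For this step the sum is 35.8 kcal/mol and the barrier at B3LYP-D3(BJ)/def2-SVP 35.9 kcal/mol: 0.1 kcal/mol apart, within the allowance; taken as it is, the barrier at B3LYP/def2-SVP misses that at B3LYP-D3(BJ)/def2-SVP by 0.1 kcal/mol; this step is one of the 170 steps counted. With the geometries unchanged, a better level, ωB97M-V/def2-TZVP, gives this step a barrier of 44.4 kcal/mol.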